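Which bonds have to be made and broken in `C[C:1](CC(F)F)([CH3:7])[N+:6](C)(C)[O-:9]>>C[C:1](CC(F)F)=[CH2:7].C[N:6](C)[OH:9]`?

As drawn, from left to right, this step is a Cope elimination. The bonds on the list are these: H7-O9 forms, H7-C7 breaks and C1-N6 breaks. C7-C1 rises to a double bond. Now take the reactant `C[C:1]([CH3:7])(CC(F)F)[N+:6](C)(C)[O-:9]` atom by atom. It is a neutral molecule with two formal charges, a positive one on N6 and a negative one on O9. N6 carries two methyl groups besides O9 and C1. C1 has four neighbours: N6, C7, a further methyl group and a difluoroethyl group, whose end carbon bears two fluorine atoms. C7 is itself a methyl carbon, and H7 is one of its three hydrogens. H7 stands on C7 and N6 stands on C1, and those two carbons are neighbours. In the alkene `[CH2:7]=[C:1](C)CC(F)F`, C7 is a methylene end, and C1 bears the methyl and difluoroethyl groups. In `C[N:6](C)[OH:9]`, N6 has no formal charge, and O9 bears the former H7 as a hydroxyl group.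

In this class one molecule passes through the saddle point; its barriers here are measured from the reactant at its lowest located minimum, at B3LYP-D3(BJ)/def2-SVP, gas phase, on that level's own geometries and harmonic frequencies. Vibrations keep half a quantum each even at absolute zero: the zero-point energy; its change on the way to the saddle point goes into the barrier. A correction of -3.8 kcal/mol leads from this step's barrier of 16.9 kcal/mol in electronic energy to 13.1 kcal/mol with zero-point energy. 86 steps of the class are counted: their median correction is -4.3 kcal/mol, and four of five run from -4.8 kcal/mol to -3.6 kcal/mol; this step's correction lies inside that range. An estimate for a further step of the class: its electronic barrier with 4.3 kcal/mol taken off, give or take 0.7 kcal/mol; at least four counted steps in five bear that out. Applied here the rule yields 12.6 kcal/mol, the calculation 13.1 kcal/mol; that leaves 0.5 kcal/mol, which is inside the margin. With the geometries unchanged, a better level, ωB97M-V/def2-TZVP, gives this step an electronic barrier of 26.8 kcal/mol.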